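`O=c1o[cH:7][c:8](C(F)(F)F)[cH:2][cH:9]1.c1coc([C:4]#[CH:3])n1>>O=C1O[C@@H:7]2[C:8](C(F)(F)F)=[CH:2][C@H:9]1[CH:3]=[C:4]2c1ncco1`

`O=c1o[cH:7][c:8](C(F)(F)F)[cH:2][cH:9]1.[CH:3]#[CH:4]>>O=C1O[C@@H:7]2[C:8](C(F)(F)F)=[CH:2][C@H:9]1[CH:3]=[CH:4]2`

The pair shown is made of two reactions of a single class: each time, from left to right as drawn, a Diels-Alder reaction of a 2-pyrone with an alkyne.

The two reactions differ at one position: the oxazol-2-yl member carries an oxazol-2-yl group on C4, where the hydrogen member carries a hydrogen atom. The left-hand side of each reaction holds two separate molecules, the pyrone with its trifluoromethyl group on C8 and an alkyne. In the hydrogen member the alkyne is ethyne; in the oxazol-2-yl member it bears the oxazole ring, attached through the ring carbon that lies between oxygen and nitrogen. The right-hand side of each reaction holds one bicyclic molecule, in which a new six-membered carbocycle is bridged by the ring oxygen and the carbonyl carbon of the former pyrone. Two bonds are new on the right-hand side: C9-C3 forms, at the pyrone carbon attached to the carbonyl carbon, and C7-C4 forms, at the pyrone carbon attached to the ring oxygen. No link between two atoms is gone. C3-C4, a triple bond on the left, is a double bond on the right; C8-C7 drops to a single bond, as does C9-C2, and C2-C8 rises to a double bond. The changed group sits directly on an atom whose bonds change, C4, on both sides: on the left on an alkyne carbon next to C3, on the right on an alkene carbon bonded to C3 and C7.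

A reaction energy is, for both members, the difference between the separate, relaxed molecules of the two sides, left-hand side subtracted from right-hand side; structures are not part of the comparison: reactants and products are those optimised at B3LYP-D3(BJ)/def2-SVP for both levels; which member has the lower, that is the more negative, reaction energy is said only for differences above 1.0 kcal/mol; what is compared throughout is the electronic reaction energy in the gas phase.

For the reaction energy at B3LYP-D3(BJ)/def2-SVP the calculation returns -44.7 kcal/mol for the oxazol-2-yl member and -39.7 kcal/mol for the hydrogen member: the oxazol-2-yl member is lower in reaction energy by 5.0 kcal/mol.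

Taken at B3LYP-D3(BJ)/def2-TZVP, the reaction energy is -37.6 kcal/mol in the oxazol-2-yl member's case and -33.3 kcal/mol in the hydrogen member's, so that the oxazol-2-yl member lies 4.3 kcal/mol lower.

The difference, the hydrogen member's reaction energy less the oxazol-2-yl member's, is what a formal exchange would cost or give: the hydrogen member's reaction forwards together with the oxazol-2-yl member's backwards.

The oxazol-2-yl member's reaction energy shifts by +7.1 kcal/mol between B3LYP-D3(BJ)/def2-SVP and B3LYP-D3(BJ)/def2-TZVP; the hydrogen member's shifts by +6.4 kcal/mol; the difference reads +5.0 kcal/mol at B3LYP-D3(BJ)/def2-SVP and +4.3 kcal/mol at B3LYP-D3(BJ)/def2-TZVP and so changes by 0.7 kcal/mol.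

For 550 counted pairs from 320 reactions of the class, the median shift of a reaction energy is 7.0 kcal/mol in size, the median change of a difference 0.6 kcal/mol; eight in ten differences change by 1.0 kcal/mol or less; 430 pairs can be ranked at B3LYP-D3(BJ)/def2-SVP, and at B3LYP-D3(BJ)/def2-TZVP the ranking is unchanged in 391, reversed in none and lost, as too close, in 39; this pair is one of the pairs counted for the class.

In the case of one more pair from this class, carry the difference at B3LYP-D3(BJ)/def2-SVP over unchanged; eight times out of ten the difference at B3LYP-D3(BJ)/def2-TZVP lies within 1.0 kcal/mol of that; the ranking is kept in 391 of 430 ranked pairs; a difference changes by 0.6 kcal/mol in the median, a reaction energy on its own shifts by 7.0 kcal/mol: at least twice as much; whether either level is right in itself, these counts do not say.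

This pair: a change of 0.7 kcal/mol in the difference, within the 1.0 kcal/mol that covers eight pairs in ten; the ranking is the same both times: the oxazol-2-yl member lies lower at B3LYP-D3(BJ)/def2-SVP and at B3LYP-D3(BJ)/def2-TZVP.

How often such an estimate holds was counted on some computed cases of the class; for further cases it may hold less often.

With the geometries unchanged, a better level, ωB97M-V/def2-TZVP, gives reaction energies of -46.2 kcal/mol for the oxazol-2-yl member and -41.0 kcal/mol for the hydrogen member.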